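`CC(=O)[CH:6]1[CH:8]2[O:4][C:1]21C`

An acetyl group sits on C6 and a methyl group on C1 in `CC(=O)[CH:6]1[CH:8]2[O:4][C:1]21C>>CC(=O)/[CH:6]=[CH:8]/[C:1](C)=[O:4]`. A carbon-carbon bond breaks, a carbon-oxygen bond breaks, a carbon-carbon single bond becomes a double bond and a carbon-oxygen single bond becomes a double bond: this step and the other members of its class, steps that start from one molecule, taken from two public data sets and computed anew, share this pattern of bonds. In the steps of one class the same bonds change and the same ones share an atom; the members have at most 9 non-hydrogen atoms.

The reactant has two three-membered rings sharing the C1-C8 bond: the all-carbon ring C1, C6, C8 and the ring C1, C8, O4, which holds the oxygen. C1 carries no hydrogen; its four bonds are to O4, C6, C8 and the methyl group. C6 and C8 carry one hydrogen each, and the acetyl group is the fourth substituent on C6. O4 is bonded to C1 and C8 alone. Two bonds break. C1-C6 breaks, which opens the all-carbon ring, and C8-O4 breaks, which opens the ring with the oxygen. At the saddle point the reacting atoms C1, C6, C8 and O4 form a ring of four atoms. The product is an open chain with two ketone groups. C6-C8 rises to a double bond, drawn trans; on it C6 now bears the acetyl group and one hydrogen, and C8 bears one hydrogen and C1. C1-O4 rises to a double bond, which leaves C1 as a ketone carbon bearing the methyl group and O4 as a carbonyl oxygen.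

In this class one molecule passes through the saddle point; its barriers here are measured from the minimum at the reactant end of the path, at B3LYP-D3(BJ)/def2-SVP, gas phase, on that level's own geometries and harmonic frequencies. Zero-point energy is what a molecule's vibrations keep at absolute zero; a barrier takes in its change from starting point to saddle point. This step's barrier: 16.1 kcal/mol in electronic energy, 14.5 kcal/mol with zero-point energy; the correction is -1.6 kcal/mol. -3.1 kcal/mol is the median correction over 90 of the class's steps, and -4.0 kcal/mol to -2.4 kcal/mol holds four in five of them; the step told here lies over that range. With 3.1 kcal/mol taken off, the electronic barrier met the barrier with zero-point energy within 0.9 kcal/mol in at least four of five counted steps; the same serves for a further step of the class. Here: 13.0 kcal/mol with the median correction, 14.5 kcal/mol by the calculation: 1.5 kcal/mol apart, outside the margin.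

How often such an estimate holds was counted on some computed cases of the class; for further cases it may hold less often.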